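`C[C@@]1(c2c(F)cc[c:2]([NH:7][C:3]([c:5]3[cH:1]cc(Cl)c[n:4]3)=[O:6])[cH:8]2)Cn2c(C#N)cnc2C(N)=N1`

Look first at the part that moves: the bond C3-N7, which links the carbonyl carbon to the amide nitrogen between a chloropyridine ring and a fluorinated benzene ring. Here is the molecule you will follow.

`C[C@@]1(c2c(F)cc[c:2]([NH:7][C:3]([c:5]3[cH:1]cc(Cl)c[n:4]3)=[O:6])[cH:8]2)Cn2c(C#N)cnc2C(N)=N1`

What happens here is a rotation about the carbon-nitrogen bond of an N-aryl amide. You can trace the link on the drawing: N7 joins the benzene ring at C2, while C3 joins the pyridine ring at C5, with the ring nitrogen N4 bonded to C5. The calculation used OrbMol v2, a neural network potential. Before you see what it found, follow a forecaster who had only the drawing and the motion.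

The forecaster began with an ordinary secondary amide: C2 on the side of O6, and H7 pointing away from O6 toward N4 in a five-membered hydrogen-bonded contact that holds the pyridine in the amide plane. Turning about C3-N7, it reasoned, breaks the overlap of the nitrogen lone pair with the carbonyl and pulls H7 away from N4, so the start loses on both counts. It then weighed the aryl ring, which can accept more of that lone pair at the saddle and bring the barrier below that of a simple alkyl amide, against the lost contact, which pushes the barrier back up. It set aside the fluorine and the bicyclic group as too remote from N7 to matter much. For the end it pictured H7 beside O6, the aryl ring pressed against the pyridine, one ring forced to twist, and N4 left without a partner. It added the usual cost of the less favoured amide geometry to the lost contact and the crowding. At the saddle, it judged, C3-N7 gives up its partial double bond and stretches.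

How tall is the climb? The zero is the starting form, the scale gas-phase electronic energy, save where noted. The path crosses a 22.2 kcal/mol barrier in electronic energy. Only one starting conformer was followed. The same crossing costs 21.1 kcal/mol in free energy of activation (Grimme, 298 K). The forecast of 19.0 kcal/mol for the barrier was 3.2 kcal/mol too low.

And where does the path end? The second minimum sits 7.4 kcal/mol above the first in electronic energy. In free energy the end lies at 7.1 kcal/mol against the start. On end minus start the forecaster said 7.5 kcal/mol, which is 0.1 kcal/mol too high. The saddle point also sets a barrier of 14.8 kcal/mol in electronic energy for the way back.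

What happens along the axis? C3-N7 goes from 1.35 Å at the start to 1.43 Å at the saddle point and to 1.36 Å at the end. The guess for the axis at the saddle point, 1.44 Å, lay 0.01 Å too long. At the start C3-C5 is 1.51 Å, at the saddle point 1.50 Å, at the end 1.51 Å.

Where does H7 go? C2 and H7 trade places: C2 is on the side of O6 at the start, H7 at the end. At the start the torsion O6-C3-N7-H7 is about 180°, at the saddle point 69°, at the end about 5°. The torsion O6-C3-N7-C2 reads -62° at the saddle point, against about 0° at the start and about -165° at the end. At the saddle point C2 and H7 straddle the carbonyl plane and lean toward O6. H7···N4 is 2.1 Å at the start, 3.4 Å at the saddle point and 3.8 Å at the end.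

Does the rest of the molecule stay put? The group joined through C2-N7 turns as well. The departure from flat about C2-N7 goes from about 0° at the start to about 35° at the saddle point and to about 45° at the end. The tilt about C3-C5, counted from flat, reads about 5° at the saddle point, against about 0° at the start and about 30° at the end.

Now turn to the nitrogen itself. At the start the angle sum at N7 is 360°, at the saddle point about 340°, at the end 359°. A second saddle point, with the pyramid at nitrogen inverted, was not sought. A last word on the method. The potential was fitted to ωB97M-V/def2-TZVPD.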